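The bonds to be made and broken carry their atom labels in `O=C1CC[N+:8](=[CH2:9])[N-:2]1.CO[C:3]#[C:1]C>>CO[C:3]1=[C:1](C)[CH2:9][N:8]2CCC(=O)[N:2]21`. As drawn, from left to right, this step is a 1,3-dipolar cycloaddition of an azomethine imine to an alkyne. C9-C1 and N2-C3 are the new bonds of the product side. C9-N8 drops to a single bond. C1-C3, a triple bond in the alkyne, is a double bond in the product. No pair of atoms joined on the left is parted on the right. The azomethine imine `[CH2:9]=[N+:8]1CCC(=O)[N-:2]1` is a five-membered ring holding a carbonyl group and two methylene groups. Its ring nitrogens are N2 and N8. N2 bears the formal negative charge and is bonded to the carbonyl carbon. N8 bears the formal positive charge and carries C9, a methylene end, by a double bond outside the ring. The alkyne `C[C:1]#[C:3]OC` has a methoxy group on C3 and a methyl group on C1. The product `CO[C:3]1=[C:1](C)[CH2:9][N:8]2CCC(=O)[N:2]12` is a neutral bicycle of two five-membered rings that share the nitrogen-nitrogen bond. Its new ring runs N2, C3, C1, C9, N8. N2 there has three bonds, to the carbonyl carbon, to N8 and to C3. Reaction energies are differences between the separate, relaxed molecules of the two sides; the two levels differ in how the energy is computed, not in the structures: the geometries are those of B3LYP-D3(BJ)/def2-SVP; the comparison is of electronic energies in the gas phase. From M06-2X/def2-TZVP to ωB97M-V/def2-TZVP this step's reaction energy goes from -61.4 kcal/mol to -66.2 kcal/mol, a shift of -4.8 kcal/mol. In this class, with 448 steps counted, the median shift is -3.5 kcal/mol, with eight of ten between -4.1 kcal/mol and -2.6 kcal/mol; this step, one of those counted, lies under that span. On a further step of the class, the reaction energy at ωB97M-V/def2-TZVP is estimated as the one at M06-2X/def2-TZVP less 3.5 kcal/mol, usually to within 0.9 kcal/mol, as far as that span reaches from the median; the margin is on the shift between the two levels alone, not on how accurate either level is. On this step: -61.4 kcal/mol less 3.5 kcal/mol gives -64.9 kcal/mol; at ωB97M-V/def2-TZVP the calculation gives -66.2 kcal/mol; the two values lie 1.3 kcal/mol apart, outside the margin; if the 3.5 kcal/mol is left out, the gap comes to 4.8 kcal/mol.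

How often such an estimate holds was counted on some computed cases of the class; for further cases it may hold less often.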